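How high is the barrier of this step, and what do we mean by the barrier when one saddle point can carry several numbers?

Let us start from the drawing, `Clc1cccc([S@:6](=[O:7])[S:3][CH2:1]c2ccccc2)c1>>Clc1cccc([S:6][OH:7])c1.c1ccc([CH:1]=[S:3])cc1`. S6 carries the ring with the chlorine and O7, and it is joined to S3. S3 is bonded to C1, which carries the phenyl ring and H1. On the right, the former H1 is bonded to O7, and S3 stands in a separate molecule, double-bonded to C1. So H1-C1 breaks, S3-S6 breaks, H1-O7 forms, S6-O7 drops to a single bond, and C1-S3 rises to a double bond.

The step drawn here, read from left to right, is a syn elimination of a thiosulfinate over five centres, giving a thiocarbonyl compound and a sulfenic acid.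

Two questions are now open. How high does the path climb to the saddle point? And what becomes of that figure when we change what we count? Any answer needs a convention to start from. Here the level is ωB97M-V/def2-TZVP//B3LYP-D3(BJ)/def2-SVP in the gas phase, energies are told in electronic energy and a barrier is measured from the reactant at its lowest located minimum, save where something else is named. The step has a barrier of 26.6 kcal/mol in electronic energy above the reactant at its lowest located minimum at ωB97M-V/def2-TZVP//B3LYP-D3(BJ)/def2-SVP in the gas phase.

Now let us go through the kinds of energy, one at a time. Zero-point energy is the vibrational energy that a molecule keeps even at absolute zero. With that term the step shows a barrier of 23.0 kcal/mol in electronic energy with zero-point energy above the reactant at its lowest located minimum at ωB97M-V/def2-TZVP//B3LYP-D3(BJ)/def2-SVP in the gas phase. Enthalpy brings a barrier of 22.8 kcal/mol in enthalpy above the reactant at its lowest located minimum at ωB97M-V/def2-TZVP//B3LYP-D3(BJ)/def2-SVP in the gas phase. Free energy comes next, as a barrier of 23.3 kcal/mol in free energy (harmonic, 1 atm) above the reactant at its lowest located minimum at ωB97M-V/def2-TZVP//B3LYP-D3(BJ)/def2-SVP in the gas phase. A separate treatment of the low modes gives a barrier of 23.4 kcal/mol in free energy (low modes after Grimme, 1 atm) above the reactant at its lowest located minimum at ωB97M-V/def2-TZVP//B3LYP-D3(BJ)/def2-SVP in the gas phase. The standard state is the final thing to vary. The harmonic treatment then gives a barrier of 23.3 kcal/mol in free energy (harmonic, 1 M) above the reactant at its lowest located minimum at ωB97M-V/def2-TZVP//B3LYP-D3(BJ)/def2-SVP in the gas phase. With the low modes treated separately, the step has a barrier of 23.4 kcal/mol in free energy (low modes after Grimme, 1 M) above the reactant at its lowest located minimum at ωB97M-V/def2-TZVP//B3LYP-D3(BJ)/def2-SVP in the gas phase.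

The same corrections exist at the level that supplied the geometries. Going from electronic energy to electronic energy with zero-point energy at B3LYP-D3(BJ)/def2-SVP in the gas phase lowers the barrier, counted from the reactant at its lowest located minimum, by 3.6 kcal/mol. Likewise, going from electronic energy to enthalpy at B3LYP-D3(BJ)/def2-SVP in the gas phase lowers the barrier, counted from the reactant at its lowest located minimum, by 3.8 kcal/mol. For the free energy, going from electronic energy to free energy (low modes after Grimme, 1 M) at B3LYP-D3(BJ)/def2-SVP in the gas phase lowers the barrier, counted from the reactant at its lowest located minimum, by 3.2 kcal/mol.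

What happens when the geometries stay as they are and the level changes? Side by side, the barrier in electronic energy above the reactant at its lowest located minimum in the gas phase, always with the saddle point and the minima on both sides as optimised at B3LYP-D3(BJ)/def2-SVP, comes to 14.6 kcal/mol at B3LYP-D3(BJ)/def2-SVP, 24.3 kcal/mol at M06-2X/def2-TZVP, 14.8 kcal/mol at PBE0-D3(BJ)/def2-SVP, 22.4 kcal/mol at PBE0-D3(BJ)/def2-TZVP and 26.6 kcal/mol at ωB97M-V/def2-TZVP. Now let us take each level against the one that supplied the geometries. In electronic energy in the gas phase, the change from B3LYP-D3(BJ)/def2-SVP to PBE0-D3(BJ)/def2-SVP//B3LYP-D3(BJ)/def2-SVP moves the barrier, counted from the reactant at its lowest located minimum, by 0.2 kcal/mol: the two values count as about the same. In electronic energy in the gas phase, the change from B3LYP-D3(BJ)/def2-SVP to PBE0-D3(BJ)/def2-TZVP//B3LYP-D3(BJ)/def2-SVP raises the barrier, counted from the reactant at its lowest located minimum, by 7.8 kcal/mol. In electronic energy in the gas phase, the change from B3LYP-D3(BJ)/def2-SVP to M06-2X/def2-TZVP//B3LYP-D3(BJ)/def2-SVP raises the barrier, counted from the reactant at its lowest located minimum, by 9.7 kcal/mol.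

The surrounding medium comes last. At B3LYP-D3(BJ)/def2-SVP, in electronic energy, a conductor-like polarizable continuum model of acetonitrile in place of the gas phase moves the barrier, counted from the reactant at its lowest located minimum, by 0.4 kcal/mol: the two values count as about the same. At B3LYP-D3(BJ)/def2-SVP, in electronic energy, the SMD (solvation model based on density) continuum model of acetonitrile in place of the gas phase moves the barrier, counted from the reactant at its lowest located minimum, by 0.1 kcal/mol: the two values count as about the same. At B3LYP-D3(BJ)/def2-SVP, in electronic energy, a conductor-like polarizable continuum model of toluene in place of the gas phase moves the barrier, counted from the reactant at its lowest located minimum, by 0.2 kcal/mol: the two values count as about the same. At B3LYP-D3(BJ)/def2-SVP, in electronic energy, the SMD (solvation model based on density) continuum model of toluene in place of the gas phase moves the barrier, counted from the reactant at its lowest located minimum, by 0.3 kcal/mol: the two values count as about the same.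

And where does the step lead? The step ends with a reaction energy of 6.9 kcal/mol in electronic energy between the minima at the two ends of the path at ωB97M-V/def2-TZVP//B3LYP-D3(BJ)/def2-SVP in the gas phase. The path also carries a reaction energy of -5.4 kcal/mol in electronic energy between the minima at the two ends of the path at B3LYP-D3(BJ)/def2-SVP in the gas phase.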